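`CC(C)(C)O[C@H:9]1[CH:2]=[CH:4][C:6]1=O>>CC(C)(C)O/[CH:9]=[CH:2]/[CH:4]=[C:6]=O`

`O=[C:6]1[CH:4]=[CH:2][C@H:9]1c1cccnc1>>O=[C:6]=[CH:4]/[CH:2]=[CH:9]/c1cccnc1`

As drawn, from left to right, either reaction is an electrocyclic ring opening of a cyclobutenone to a vinylketene.

Both starting materials share one core: a four-membered ring that holds a ketone and one carbon-carbon double bond. Going round the ring, C6 is the carbonyl carbon, C4 and C2 carry the double bond, and C9 is the saturated carbon, bonded to C2 and C6 and bearing one hydrogen. In the tert-butoxy member and the 3-pyridyl member alike, C6-C9 breaks and no new bond forms between atoms that were apart. C4-C2 drops to a single bond. C2-C9 rises to a double bond. C6-C4 rises to a double bond. The ring has opened into a chain.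

The one change between the two is the group on C9, an atom that loses a bond in the reaction. In the tert-butoxy member, that group is bound to C9 through its oxygen. In the 3-pyridyl member, it is a pyridine ring bound to C9 through a ring carbon, with one carbon between that point and the ring nitrogen. In each product, C6 is the ketene carbon, doubly bonded to oxygen and to C4, and C9 is an alkene carbon that keeps its group and its hydrogen.

A barrier means, for both members, the height above the reactant at its lowest located minimum; each structure is the one optimised at B3LYP-D3(BJ)/def2-SVP, whatever the level of its energy; every barrier below is an electronic energy in the gas phase; a gap is called only where it is larger than 1.0 kcal/mol.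

For the tert-butoxy member the barrier at B3LYP-D3(BJ)/def2-SVP is 20.2 kcal/mol, for the 3-pyridyl member it is 18.7 kcal/mol; the 3-pyridyl member's is the lower by 1.5 kcal/mol.

At ωB97M-V/def2-TZVP, the tert-butoxy member has a barrier of 23.6 kcal/mol and the 3-pyridyl member one of 23.4 kcal/mol; at 0.2 kcal/mol apart the two are too close to call.

Between B3LYP-D3(BJ)/def2-SVP and ωB97M-V/def2-TZVP the two barriers move by +3.4 kcal/mol (the tert-butoxy member) and +4.7 kcal/mol (the 3-pyridyl member); the gap, the 3-pyridyl member's barrier less the tert-butoxy member's, goes from -1.5 kcal/mol to -0.2 kcal/mol: a move of 1.3 kcal/mol.

For the 350 pairs counted in this class, which 307 reactions make up, the same change of level moves a barrier by 3.1 kcal/mol in the median and a pair's gap by 0.5 kcal/mol, sizes without sign; eight of ten gaps move by 0.9 kcal/mol or less; where the gap is called at B3LYP-D3(BJ)/def2-SVP, in 237 pairs, the order holds at ωB97M-V/def2-TZVP in 192, turns in none and is too close to call in 45; the count holds this pair too.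

With a further pair of the class in view, take the gap at B3LYP-D3(BJ)/def2-SVP as the estimate of the gap at ωB97M-V/def2-TZVP, usually to within 0.9 kcal/mol; a barrier by itself moves by 3.1 kcal/mol in the median, at least twice as far as a gap (0.5 kcal/mol); how true either level is lies outside these numbers.

This pair's gap moves by 1.3 kcal/mol, beyond the 0.9 kcal/mol that eight of ten keep; the 3-pyridyl member has the lower barrier at B3LYP-D3(BJ)/def2-SVP; at ωB97M-V/def2-TZVP the two are too close to call.

How often such an estimate holds was counted on some computed cases of the class; for further cases it may hold less often.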